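`[N-:3]=[N+:8]=[O:4].Fc1cc(F)cc(C[C:6]#[CH:5])c1>>Fc1cc(F)cc(C[c:6]2[n:3][n:8][o:4][cH:5]2)c1`

`[N-:3]=[N+:8]=[O:4].C[Si](C)(C)CC[C:6]#[CH:5]>>C[Si](C)(C)CC[c:6]1[n:3][n:8][o:4][cH:5]1`

The two reactions shown share their class: either one, taken from left to right as drawn, is a 1,3-dipolar cycloaddition of nitrous oxide to an alkyne.

The single change between the two structures lies in one group: the 3,5-difluorophenyl member carries a 3,5-difluorophenyl group where the (trimethylsilyl)methyl member carries a (trimethylsilyl)methyl group. The left-hand side of each reaction holds two separate molecules: nitrous oxide, with N8 between N3 and O4, and a terminal alkyne, with a triple bond between C5 and C6. C5 bears a hydrogen atom and C6 a methylene carbon. The right-hand side holds one molecule, with a ring of five atoms in the sequence C6, N3, N8, O4, C5. In both reactions, this ring has two bonds that the left-hand side lacks: O4-C5 and N3-C6. No connection between two atoms is gone. The triple bond C5-C6 and the drawn double bonds O4-N8 and N8-N3 are gone as such and stand as ring bonds on the right-hand side, where the formal charges of N3 and N8 are also absent. The changed group sits further off from the atoms whose bonds change: on each side it is attached to the methylene carbon, and that carbon is attached to C6.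

A reaction energy is, for both members, the difference between the separate, relaxed molecules of the two sides, left-hand side subtracted from right-hand side; the reaction energies compared are electronic ones, from the single level B3LYP-D3(BJ)/def2-SVP; reactants and products keep their gas-phase structures, and the solvent model is applied to these in a single-point calculation; reaction energies are ranked with their signs, the more negative being the lower, and not ranked at 1.0 kcal/mol or less apart.

The reaction energies in the gas phase are -44.7 kcal/mol (the 3,5-difluorophenyl member) and -46.0 kcal/mol (the (trimethylsilyl)methyl member): a difference of 1.3 kcal/mol, and the (trimethylsilyl)methyl member lies lower.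

In a conductor-like polarizable continuum model of acetonitrile the reaction energy of the 3,5-difluorophenyl member is -45.3 kcal/mol and that of the (trimethylsilyl)methyl member -45.9 kcal/mol; the two differ by 0.6 kcal/mol: too close to call.

The difference, the (trimethylsilyl)methyl member's reaction energy less the 3,5-difluorophenyl member's, is itself a reaction energy: that of a formal exchange, the (trimethylsilyl)methyl member's reaction run forwards and the 3,5-difluorophenyl member's run backwards.

The 3,5-difluorophenyl member's reaction energy shifts by -0.6 kcal/mol between the gas phase and the conductor-like model of acetonitrile; the (trimethylsilyl)methyl member's shifts by +0.1 kcal/mol; the difference reads -1.3 kcal/mol in the gas phase and -0.6 kcal/mol in the conductor-like model of acetonitrile and so changes by 0.7 kcal/mol.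

The count for this class covers 30 pairs built from 31 reactions: a reaction energy shifts by 0.5 kcal/mol in the median, a difference by 0.4 kcal/mol (sizes only); eight in ten differences change by 0.7 kcal/mol at most; for the 13 pairs that can be ranked in the gas phase, the ranking in the conductor-like model of acetonitrile is the same in 6, reversed in none and too close to call in 7; the pairs counted for the class include this pair.

Looking ahead to the next pair of this class, no correction is applied: the difference in the gas phase is taken over in the conductor-like model of acetonitrile, and eight times out of ten that misses by 0.7 kcal/mol or less; the lower member stays the lower in 6 of 13 pairs that can be ranked; one reaction energy alone shifts by 0.5 kcal/mol in the median, more than the 0.4 kcal/mol of a difference but short of double; agreement between the two settings is counted; the accuracy of the continuum model is a separate matter.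

For this pair the rule is off by 0.7 kcal/mol, a miss within the 0.7 kcal/mol that covers eight pairs in ten; in the gas phase the lower reaction energy belongs to the (trimethylsilyl)methyl member; in the conductor-like model of acetonitrile the call is too close.

How often such an estimate holds was counted on some computed cases of the class; for further cases it may hold less often.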